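From `[CH:8]#[N+:2][CH2-:5].C[Si](C)(C)OC[C:4]#[CH:6]>>C[Si](C)(C)OC[C:4]1=[CH:6][CH:8]=[N:2][CH2:5]1`: two bonds to make, C8-C6 and C5-C4, and none to break. As drawn, from left to right, this step is a 1,3-dipolar cycloaddition of a nitrile ylide to an alkyne. The ylide, `[CH:8]#[N+:2][CH2-:5]`, is a three-atom chain with N2 in the middle, carrying the formal plus charge. C8 at one end has one hydrogen and a triple bond to N2; C5 at the other end is a methylene carbon with the formal minus charge. The alkyne, `[CH:6]#[C:4]CO[Si](C)(C)C`, is a silyl ether. C6 is its terminal alkyne carbon, with one hydrogen. C4 is the inner alkyne carbon, and it bears a methylene group linked through oxygen to a silicon with three methyl groups. Note for later: C8-C6 pairs the ylide's one-hydrogen end with the alkyne's terminal carbon, and C5-C4 pairs the ylide's methylene end with the substituted alkyne carbon. C6-C4 drops to a double bond. The product, `C[Si](C)(C)OC[C:4]1=[CH:6][CH:8]=[N:2][CH2:5]1`, has a five-membered ring of C4, C6, C8, N2 and C5, with C8 double-bonded to N2 and neither formal charge left. The level is B3LYP-D3(BJ)/def2-SVP throughout, and the kind of energy is electronic; nothing was optimised in a solvent model: the gas-phase geometries are kept, and the energy in such a model is computed on them as they are; the zero of every barrier is the separated molecules. This step's barrier stands at 5.1 kcal/mol in the gas phase and at 6.0 kcal/mol in a conductor-like polarizable continuum model of toluene: the change of medium shifts the barrier by +0.9 kcal/mol. Looking at all 305 counted steps of this class, the barrier shifts by a median of +1.0 kcal/mol, in eight of ten steps by +0.6 kcal/mol to +1.4 kcal/mol; this step, itself counted, lies within that span. As for a further step of this class, its barrier in the gas phase plus 1.0 kcal/mol stands for the one in the conductor-like model of toluene; the margin on that is 0.4 kcal/mol, the farthest that the span runs from its median; such a margin leaves the continuum model's own error aside. With this step's own numbers the rule reads 5.1 kcal/mol plus 1.0 kcal/mol, or 6.1 kcal/mol, while the conductor-like model of toluene gives 6.0 kcal/mol; the two lie 0.1 kcal/mol apart, inside the margin; had nothing been added, 0.9 kcal/mol would lie between the two.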